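The groups on and next to the reacting atoms can be read from the reaction as drawn, `[CH:3]#[N+:8][CH2-:9].C[C:5]#[C:4]c1cccc([N+](=O)[O-])c1>>C[C:5]1=[C:4](c2cccc([N+](=O)[O-])c2)[CH2:9][N:8]=[CH:3]1`. The step drawn here, read from left to right, is a 1,3-dipolar cycloaddition of a nitrile ylide to an alkyne. The ylide is a chain of three heavy atoms. C3 carries one hydrogen and a triple bond to N8; N8 bears the formal positive charge and a single bond to C9; C9 is a methylene end with the formal negative charge. Hydrogen is the sole substituent on either end of this chain. The alkyne is unsymmetrical, with its triple bond between C5 and C4. C5 carries a methyl group. C4 carries a benzene ring, and that ring has a nitro group in the meta position relative to C4. The product is a neutral molecule built on a five-membered ring of four carbons and one nitrogen, with the ring atoms in the sequence C3, C5, C4, C9, N8. Two bonds are new on the product side. C3-C5 forms between the hydrogen-bearing end of the ylide and the methyl-bearing carbon of the alkyne, and C9-C4 forms between the methylene end and the aryl-bearing carbon. No link between two atoms is gone altogether; what is gone are the two triple bonds. C5-C4 is drawn as a double bond in the ring, and the carbon-nitrogen triple bond of the ylide is drawn there as a double bond. The ylide's two formal charges are absent from the ring, and the sole formal charges in the product stand in the nitro group.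

Electronic energies in the gas phase are used throughout; both levels are run on one set of geometries, from B3LYP-D3(BJ)/def2-SVP; by reaction energy is meant the difference between the separate, relaxed molecules of the two sides. The reaction energy of this step is -90.0 kcal/mol at B3LYP-D3(BJ)/def2-SVP, -84.7 kcal/mol at B3LYP-D3(BJ)/def2-TZVP; that is a shift of +5.3 kcal/mol. Among the 296 steps counted for this class, the median shift is +5.6 kcal/mol and eight of ten fall between +5.1 kcal/mol and +6.4 kcal/mol; this step is among those counted and lies inside that span. For a further step of this class, the estimate of the reaction energy at B3LYP-D3(BJ)/def2-TZVP is the value at B3LYP-D3(BJ)/def2-SVP plus 5.6 kcal/mol; the margin is 0.8 kcal/mol, that span's farthest reach from its median; it is the shift's spread that the margin measures: how near either level comes to the true value is another matter. Worked on this step, -90.0 kcal/mol plus 5.6 kcal/mol makes -84.4 kcal/mol; at B3LYP-D3(BJ)/def2-TZVP the calculation gives -84.7 kcal/mol; the difference, 0.3 kcal/mol, is inside the margin.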